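Groups first, as drawn: in `C[C:1]1(C)[N:7]([CH3:8])[C@@H:4]1C>>C[C:1](C)=[N:7][CH:4](C)[CH3:8]` the three-membered ring is C1, C4 and N7, with two methyl groups on C1, one methyl group and a hydrogen on C4, and the methyl carbon C8 on N7. The bonds that change in this step: a carbon-carbon bond forms, a carbon-carbon bond breaks, a carbon-nitrogen bond breaks and a carbon-nitrogen single bond becomes a double bond; the members of its class, steps that start from one molecule, drawn from two public data sets and recomputed here, share this pattern. Membership goes by the changing bonds and by which of them share an atom, not by what else the molecule bears; the largest member has 10 non-hydrogen atoms.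

Note to self, reading the labels: the reactant is an aziridine with four methyl groups, and C4, the one ring carbon with a hydrogen, is a stereocentre as drawn. C4-C1 breaks, which opens the ring. N7-C8 breaks and C4-C8 forms, so C8 is a whole methyl group passing from nitrogen to carbon. N7-C1 rises to a double bond. The product is an open-chain imine, and what is new in it is the double bond between C1 and N7 and an isopropyl group on N7, made up of C4, its hydrogen, its methyl group and C8. With two identical methyl groups on it, C4 is no stereocentre in the product. At the saddle point the reacting atoms C1, C4, N7 and C8 form a ring of four atoms.

Electronic energies in the gas phase, barriers from the minimum at the reactant end of the path; both levels on geometries from B3LYP-D3(BJ)/def2-SVP. This step's barrier reads 93.6 kcal/mol at B3LYP-D3(BJ)/def2-SVP and 88.9 kcal/mol at ωB97M-V/def2-TZVP, a move by -4.7 kcal/mol. Its class, 162 steps computed alike, has a median of +2.0 kcal/mol for that change, with eight of ten from -2.4 kcal/mol to +4.5 kcal/mol: this step lies under the lower end of that span. Here the allowance outweighs the class's median move, +2.0 kcal/mol; take the barrier at B3LYP-D3(BJ)/def2-SVP of a next step computed alike and add the median of its class; the barrier at ωB97M-V/def2-TZVP should lie within 4.4 kcal/mol of that: in the class itself that held for eight of ten or more of the steps. This step itself: 93.6 kcal/mol at B3LYP-D3(BJ)/def2-SVP against 88.9 kcal/mol at ωB97M-V/def2-TZVP, 4.7 kcal/mol apart; with the median added 95.6 kcal/mol, 6.7 kcal/mol apart: outside the allowance; here the barrier at B3LYP-D3(BJ)/def2-SVP taken as it is lies nearer than the sum. This step is one of the 162 steps counted.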